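Start with what is drawn. In the diene `F[C:9]([CH:6]=[CH2:8])=[CH2:7]` the fluorine sits on C9, an inner carbon, and C9 is bonded directly to the methylene end C7. The other methylene end, C8, is bonded to C6, and C6 carries a hydrogen and no other group. In the dienophile `C[C:3](C=O)=[CH2:1]` the methyl group and the formyl group both sit on C3, while C1 is an unsubstituted methylene end.

What has to be settled first is which atoms can meet. C7 and C8 each need a partner among C1 and C3, and the drawing leaves two pairings open. The para pairing is `F[C:9]([CH:6]=[CH2:8])=[CH2:7].C[C:3](C=O)=[CH2:1]>>C[C@@:3]1(C=O)[CH2:8][CH:6]=[C:9](F)[CH2:7][CH2:1]1`: C8-C3 forms and C7-C1 forms, and a six-membered ring closes with C3 and C9 opposite each other. The meta pairing is `F[C:9]([CH:6]=[CH2:8])=[CH2:7].C[C:3](C=O)=[CH2:1]>>C[C@:3]1(C=O)[CH2:7][C:9](F)=[CH:6][CH2:8][CH2:1]1`: C8-C1 forms and C7-C3 forms, and in that ring C7 links C3 and C9. In both pairings C6-C9 rises to a double bond, while C8-C6, C9-C7 and C3-C1 drop to single bonds. Each pairing can be reached by two approaches that make the same bonds, named endo and exo. That gives four paths: endo para, endo meta, exo meta and exo para.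

What should one expect from the structures alone? The forecaster reasoned that the fluorine on C9 would feed its lone pairs into the diene and enlarge the orbital coefficient at C7. The forecaster judged that joining C8 to C3 and C7 to C1 would suit that polarisation. The forecaster expected that both para paths would lie below both meta paths. The forecaster reasoned that the formyl group would gain a small stabilisation in the endo approach, but that it would suffer less compression against the diene in the exo approach. The forecaster expected that exo would lie slightly below endo within each pairing.

Here the level is ωB97M-V/def2-TZVP//B3LYP-D3(BJ)/def2-SVP in the gas phase, energies are told in electronic energy and a barrier is measured from the separated molecules, save where something else is named. As to the sequence of the four paths, the blind forecast that the barriers would rise in the order the exo para path, the endo para path, the exo meta path and the endo meta path stays open: the calculation does not settle it: in rising order of the barrier in electronic energy above the separated molecules at ωB97M-V/def2-TZVP//B3LYP-D3(BJ)/def2-SVP in the gas phase: the endo meta path, 20.8 kcal/mol, and the exo meta path, 20.8 kcal/mol, and the endo para path, 20.9 kcal/mol, and the exo para path, 21.1 kcal/mol, about the same.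

Can any two paths be separated at all? Take the two meta paths, which make the same bonds. The barrier in electronic energy above the separated molecules at ωB97M-V/def2-TZVP//B3LYP-D3(BJ)/def2-SVP in the gas phase of the exo meta path and that of the endo meta path lie 0.0 kcal/mol apart, which counts as about the same. The exo meta path and the endo meta path lie too close to name a winner. And the remaining gaps? The barrier in electronic energy above the separated molecules at ωB97M-V/def2-TZVP//B3LYP-D3(BJ)/def2-SVP in the gas phase of the endo para path and that of the exo meta path lie 0.1 kcal/mol apart, which counts as about the same. The barrier in electronic energy above the separated molecules at ωB97M-V/def2-TZVP//B3LYP-D3(BJ)/def2-SVP in the gas phase of the exo meta path and that of the exo para path lie 0.3 kcal/mol apart, which counts as about the same. Over all four there is a range of 0.3 kcal/mol between the lowest and the highest value of the barrier in electronic energy above the separated molecules at ωB97M-V/def2-TZVP//B3LYP-D3(BJ)/def2-SVP in the gas phase in the series.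

What, then, differs at the transition states? The first thing to know is how far each new bond has come. The bond orders are of Wiberg's kind, in the IAO basis and the charges are IAO charges, at B3LYP-D3(BJ)/def2-SVP. C8-C3 has made 18% of its change in bond order at the transition state of the endo para path, and C7-C1 has made 47% of its change in bond order. Across the fork, C8-C1 has made 48% of its change in bond order at the transition state of the endo meta path, and C7-C3 has made 19% of its change in bond order. On the exo side, C8-C1 has made 48% of its change in bond order at the transition state of the exo meta path, and C7-C3 has made 21% of its change in bond order. Then C8-C3 has made 21% of its change in bond order at the transition state of the exo para path, and C7-C1 has made 48% of its change in bond order. Which bond has come further in each case? At the transition state of the endo para path, C7-C1 is further along than C8-C3, and at the transition state of the endo meta path, C8-C1 is further along than C7-C3. Likewise, at the transition state of the exo meta path, C8-C1 is further along than C7-C3, and C7-C1 is further along than C8-C3 at the transition state of the exo para path. C7-C1 and C8-C1 have the atom C1 in common. Where on the path do these structures stand? The transition state is early in all four paths.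

The charges are the next thing to check, beginning with the diene end that carries the fluorine as a neighbour. Turning to that atom, in rising order of the charge on C7 at the transition state: the endo meta path, -0.33 e, and the exo meta path, -0.32 e, about the same; the endo para path, -0.29 e, and the exo para path, -0.29 e, about the same. What of the other reacting carbons? The calculation has -0.26 e on C8 at the transition state of the endo para path, beside -0.05 e on C3 and -0.23 e on C1. The meta counterpart brings -0.23 e on C8 at the transition state of the endo meta path, beside -0.24 e on C1 and -0.02 e on C3.

Do the products separate the paths? Looking at the two sides of the reaction, in rising order of the reaction energy in electronic energy between the separate, relaxed molecules of the two sides at ωB97M-V/def2-TZVP//B3LYP-D3(BJ)/def2-SVP in the gas phase: the endo para path, -43.9 kcal/mol, and the exo para path, -43.8 kcal/mol, and the endo meta path, -43.3 kcal/mol, and the exo meta path, -43.3 kcal/mol, about the same.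

One question remains: what do the barriers look like at the level used for the geometries? Here stands a barrier of 13.2 kcal/mol in electronic energy above the separated molecules at B3LYP-D3(BJ)/def2-SVP in the gas phase on the endo para path. Beside it stands a barrier of 13.5 kcal/mol in electronic energy above the separated molecules at B3LYP-D3(BJ)/def2-SVP in the gas phase on the endo meta path. Next comes a barrier of 13.4 kcal/mol in electronic energy above the separated molecules at B3LYP-D3(BJ)/def2-SVP in the gas phase on the exo meta path. The remaining path comes to a barrier of 13.5 kcal/mol in electronic energy above the separated molecules at B3LYP-D3(BJ)/def2-SVP in the gas phase on the exo para path.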